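`CC[C:9](C)=[C:8]=O.FC(F)[CH:1]=[O:4]`

Both ketenes carry a methyl group on C9, the terminal ketene carbon, and C8 beside it holds only its oxygen. The aldehyde `[O:4]=[CH:1]C(F)F` has a difluoromethyl group and a hydrogen on C1. The second group on C9 is the one that varies: ethyl in `CC[C:9](C)=[C:8]=O`, methoxy in `CO[C:9](C)=[C:8]=O`. C9-C1 forms and C8-O4 forms, and each product holds a four-membered ring. The group that varies sits on an atom that gains a bond, and C8 stands next to it.

What should that group do? The forecaster reasoned that C9 would act as the nucleophile toward C1. It expected the difluoromethyl group to make C1 strongly electrophilic. The forecaster thought the lone pair of the methoxy oxygen would feed into the ketene pi system and, mistakenly, that this would make C9 considerably more nucleophilic than an ethyl group could; such donation enriches the far carbon, C8, rather than C9. It reasoned that the same donation should also raise the energy of the free ketene. The forecaster judged that the inductive pull of that oxygen would count for less. It expected the methoxy member to have the lower barrier, and it guessed a size for the gap between the two barriers.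

What follows is electronic energy at ωB97M-V/def2-TZVP on geometries from B3LYP-D3(BJ)/def2-SVP in the gas phase wherever nothing else is named, with each barrier counted from the separated molecules. On the direction of the effect, the blind forecast that the methoxy member would have the lower barrier holds: the barrier in electronic energy above the separated molecules at ωB97M-V/def2-TZVP//B3LYP-D3(BJ)/def2-SVP in the gas phase for the methoxy member, 13.7 kcal/mol, is lower than that for the ethyl member, 20.7 kcal/mol. On its size, the blind forecast of 3.0 kcal/mol for the gap by which the methoxy member would lie below the other, both barriers taken in electronic energy above the separated molecules at ωB97M-V/def2-TZVP//B3LYP-D3(BJ)/def2-SVP in the gas phase, came out 4.0 kcal/mol too small. From one member to the other, the barrier in electronic energy above the separated molecules at ωB97M-V/def2-TZVP//B3LYP-D3(BJ)/def2-SVP in the gas phase of the ethyl member lies 7.0 kcal/mol above that of the methoxy member. Beside these stands a second pair of barriers: the barrier in electronic energy above the separated molecules at B3LYP-D3(BJ)/def2-SVP in the gas phase for the ethyl member, 18.3 kcal/mol, is higher than that for the methoxy member, 8.7 kcal/mol.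

What do the two transition states look like? By bond order is meant the Wiberg bond order in the IAO basis, by charge the IAO charge, at B3LYP-D3(BJ)/def2-SVP. The bond to ask about next is the one at the varied carbon. The share of its change in bond order that C9-C1 has made at the transition state of the methoxy member, 29%, is smaller than that at the transition state of the ethyl member, 45%. Within the ethyl member, C9-C1 is further along than C8-O4 at the transition state of the ethyl member. The two members are about the same in the share of its change in bond order that C8-O4 has made and the charge on C1, all at the transition state. The transition state is early in both members.

Where does the step end? The reaction energy in electronic energy between the separate, relaxed molecules of the two sides at ωB97M-V/def2-TZVP//B3LYP-D3(BJ)/def2-SVP in the gas phase for the methoxy member, -47.6 kcal/mol, is lower than that for the ethyl member, -40.9 kcal/mol.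

What charge sits on the varied carbon at the saddle point? The charge on C9 at the transition state of the ethyl member, -0.09 e, is more negative than that at the transition state of the methoxy member, 0.08 e. At the oxygen of the aldehyde, the charge on O4 at the transition state of the ethyl member, -0.55 e, is more negative than that at the transition state of the methoxy member, -0.46 e.

What of C8, the atom that gains the bond to O4? The charge on C8 at the transition state of the methoxy member, 0.40 e, is more negative than that at the transition state of the ethyl member, 0.51 e.

Does the charge on C8 go along with the barrier in this pair?

In this pair the lower barrier in electronic energy above the separated molecules at ωB97M-V/def2-TZVP//B3LYP-D3(BJ)/def2-SVP in the gas phase goes with the less positive charge on C8 at the transition state.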